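Here is the molecule, `Cc1cc2cc(COC(=O)NCc3ccccc3)oc2[c:7]([NH:4][C:3](=[O:2])[c:5]2cccc[cH:1]2)c1`. Start at the far end, at the phenyl ring of the benzyl group, and walk inward. Its methylene joins the carbamate nitrogen, the carbamate carbonyl follows, and an oxygen and a further methylene lead to the furan ring of a benzofuran. Cross to the benzene half of that ring system, which carries a methyl group. There C7 stands beside the fusion carbon holding the furan oxygen. C7 is bonded to N4, N4 holds H4 and C3, and C3 holds O2 and the phenyl ring attached through C5. The moving part is C3-N4. The motion is a turn about the carbon-nitrogen bond of an N-aryl amide. In the form it leaves C7 stands on the side of O2, and in the form it reaches H4 does. Coordinates and energies were taken from OrbMol v2 (a neural network potential).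

The forecaster read C3-N4 as the partial double bond of a secondary benzamide, with the nitrogen lone pair shared between the carbonyl and the aryl ring. The start looked like the usual trans amide, and the forecaster took it as the better form: the aryl ring could lie almost in the amide plane, H4 could touch the furan oxygen in a weak contact, and an aryl hydrogen could sit near O2. The end lost that contact and pushed the two rings face to face, forcing them to twist and giving up conjugation, which put it uphill by the ordinary anilide cost plus a little for the contact. The barrier meant breaking the donation from nitrogen into the carbonyl, and the forecaster reasoned that the aryl ring and the benzoyl group had already weakened that donation, leaving a typical gas-phase price with a small extra charge for the lost contact. At the saddle point the forecaster pictured nitrogen going pyramidal and the axis stretching as it gave up its double bond. The carbamate side chain seemed too remote to take part.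

Now the calculation. The potential approximates ωB97M-V/def2-TZVPD. Take the shape first. In the form it leaves the torsion angle O2-C3-N4-H4 is about 170°, at the transition state 72°, in the form it reaches about 5°. The torsion O2-C3-N4-C7 moves from about 5° in the form it leaves to -63° in the transition structure and to about -155° in the form it reaches. At the transition state both groups on N4 lean toward O2, one on each face of the carbonyl plane. In the form it leaves C3-N4 is 1.37 Å, at the saddle point 1.44 Å, in the form it reaches 1.37 Å. The guess of 1.44 Å for the axis at the transition state met the computed value. In the form it leaves the angle sum at N4 is 358°, at the transition state about 345°, in the form it reaches 356°. Just one of the two ways over the top was computed. The group joined through C7-N4 turns as well. C3-C5 turns as well on the way. In the form it leaves C3-C5 is 1.50 Å, at the saddle point 1.49 Å, in the form it reaches 1.50 Å. The departure from flat about C3-C5 runs from about 20° in the form it leaves to about 5° at the saddle and to about 35° in the form it reaches. The zero is the first minimum, in gas-phase electronic energy. The turn meets a 15.4 kcal/mol barrier. The path was followed from one initial conformer. Counted from the start, the final form is 4.2 kcal/mol higher. That leaves 11.2 kcal/mol for the reverse step. For the barrier the guess stood at 17.0 kcal/mol, 1.6 kcal/mol too high. On the end minus the start the forecaster named 5.0 kcal/mol, which is 0.8 kcal/mol too high.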